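At the saddle point of this step, which of the three reacting bonds has travelled furthest? The step as drawn is `Br[C:9]#[CH:7].C[S:2][OH:3]>>C[S@:2](/[CH:7]=[CH:9]/Br)=[O:3]`. As drawn, from left to right, this step is a syn addition of a sulfenic acid to an alkyne over five centres, giving the vinyl sulfoxide. Partner A is `[CH:7]#[C:9]Br`, which bears C7 and C9, and partner B is `C[S:2][OH:3]`, which bears S2, O3 and H3.

The drawing fixes what has to change. In partner A, bromine sits on C9 and a hydrogen on C7, at the two ends of a carbon-carbon triple bond. In partner B, S2 carries a methyl group and O3, and O3 carries H3. On the way to the product, C9-H3 forms, C7-S2 forms and O3-H3 breaks. The carbon-carbon triple bond is drawn as a double bond in the product, and the sulfur-oxygen link is drawn double as well. H3 ends up beside bromine on C9, and S2 keeps its methyl group. The drawing leaves questions open. Does H3 part from O3 in step with its arrival at C9? Which partner gives up electrons on the way in? How much energy does the crossing take?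

The optimised transition state has a single imaginary frequency of 362i cm-1, and its geometry shows C9-H3 at 1.56 Å and C7-S2 at 2.39 Å and O3-H3 at 1.09 Å at the transition state. The path starts from an O3-H3 distance of 0.97 Å at the reactant end of the path and closes with a C9-H3 distance of 1.09 Å at the product end of the path and a C7-S2 distance of 1.82 Å. The three bonds can be set on one scale through their orders. Bond orders are Wiberg bond orders in the IAO basis and charges are IAO charges, at B3LYP-D3(BJ)/def2-SVP. C7-S2 stands at 43% of its change in bond order at the transition state, and C9-H3 stands at 28% of its change in bond order. For the bond that breaks, O3-H3 stands at 28% of its change in bond order. C7-S2 is further along than C9-H3 at the transition state, and C7-S2 is further along than O3-H3 at the transition state. On the two bonds of H3, O3-H3 and C9-H3 are about equally far along at the transition state, and along the path O3-H3 and C9-H3 change together. The triple bond of partner A shows a bond order of 2.38 for C9-C7 at the transition state. The three forming and breaking bonds have made 33% of their change in bond order on average, and the saddle point is early. The path runs in one stage, with a synchronicity of 0.85 at the transition state.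

As for the direction of electron flow, partner B has given up 0.23 e of charge at the transition state, and partner A has taken up 0.23 e of charge at the transition state. In the frontier orbitals, the gap from the HOMO of partner A to the LUMO of partner B at B3LYP-D3(BJ)/def2-SVP, 7.4 eV, is larger than the gap from the HOMO of partner B to the LUMO of partner A at B3LYP-D3(BJ)/def2-SVP, 6.1 eV.

There remain the height of the crossing and the place where the step ends. Unless something else is named, barriers are counted from the separated molecules and given in electronic energy, in the gas phase, at ωB97M-V/def2-TZVP//B3LYP-D3(BJ)/def2-SVP. The calculation gives a 12.4 kcal/mol barrier in electronic energy above the separated molecules at ωB97M-V/def2-TZVP//B3LYP-D3(BJ)/def2-SVP in the gas phase. The step closes with a -37.3 kcal/mol reaction energy in electronic energy between the separate, relaxed molecules of the two sides at ωB97M-V/def2-TZVP//B3LYP-D3(BJ)/def2-SVP in the gas phase.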